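How far along its path does the saddle point of the step `CO[C:4]1=[CH:10][C@H:1]2[O:8][C:2](=O)[C@@H:7]1[C:3](C=O)=[C:9]2C>>CO[c:4]1[cH:10][cH:1][c:9](C)[c:3](C=O)[cH:7]1.O=[C:2]=[O:8]` lie, and where does that place the step among its like?

The bonds to be broken are C7-C2 and C1-O8. The step drawn here, read from left to right, is a retro-Diels-Alder loss of carbon dioxide from the bicyclic adduct of a 2-pyrone and an alkyne. Two bonds break, then, and no bond forms between atoms that were apart in the adduct.

The adduct is a bridged bicycle. C1 and C7 are its two bridgeheads, and three bridges of two atoms each join them: C10 and C4, C9 and C3, O8 and C2. C4-C10 is drawn double in one carbon bridge and C3-C9 in the other. The remaining bridge is a lactone link: O8 is its ring oxygen and C2 its carbonyl carbon, with a further oxygen double-bonded to C2.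

C1 and C7 each carry one hydrogen. A methoxy group sits on C4, which is bonded directly to C7. C3, also bonded to C7, bears a formyl group. C9, bonded to C1, bears a methyl group. C10, the other neighbour of C1, bears a hydrogen. C2 has no substituent beyond its carbonyl oxygen, and O8 has nothing beyond its two ring bonds.

Cutting C7-C2 and C1-O8 frees C2 and O8, with the carbonyl oxygen still on C2, as carbon dioxide, and in that molecule O8-C2 rises to a double bond. The six carbons left, C1, C10, C4, C7, C3 and C9, already form one ring in the adduct and stay bonded in that sequence. In the product `CO[c:4]1[cH:10][cH:1][c:9](C)[c:3](C=O)[cH:7]1` they are a benzene ring. Around this ring C7-C4, C7-C3, C10-C1 and C1-C9 gain double-bond character, and C4-C10 and C3-C9, drawn double in the adduct, become bonds of the benzene ring. The product keeps the methoxy group on C4, the formyl group on C3 and the methyl group on C9, and C7, C1 and C10 each keep their hydrogen.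

Energies are electronic, at B3LYP-D3(BJ)/def2-SVP in the gas phase, counted from the minimum at the reactant end of the path; how far a bond has come means the share made of its change in Wiberg bond order between the path's two ends. This step's barrier is 14.7 kcal/mol and its reaction energy -47.0 kcal/mol. At the saddle point C7-C2 measures 1.71 Å (bond order 0.69) and C1-O8 measures 1.97 Å (bond order 0.41). At the saddle point the two breaking bonds have come 39% of their way on the mean; its class, 372 steps computed alike, has a median of 39%, with eight of ten from 36% to 41%: this step lies inside that span. Halved at the median of their reaction energies, -53.4 kcal/mol, these steps show a median of 39% at the saddle points of the more downhill half and of 39% in the other half: within a point of each other: in this class the two halves do not part; this step is of the less downhill half. The 167 classes computed alike, cut in three by their median reaction energies: in the most downhill third (-107.9 kcal/mol to -35.0 kcal/mol) the classes' saddle points lie at a median of 26%, in the middle third at 39%, in the third at the uphill end (-7.8 kcal/mol to +38.4 kcal/mol) at 51%; this step's class, at -53.4 kcal/mol, is of the first third; for related steps textbooks know this direction, the more downhill the earlier the saddle point, as the Hammond postulate. Over the steps of this step's class the bond in C7-C2's place is the further along at the saddle point in 0 of every 100, the one in C1-O8's place in 83; in 17 the two are level or no call can be made; in this step C1-O8 is the further along. Within 3 points of the median of this step's class: there lie eight of ten or more of its steps, and so much a next step of the class has to allow for.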